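`Cl[C:4]#[N+:7][N-:3]c1ccccc1.C[C:8]#[C:1]C=O`

The reacting atoms form a ring of five: C4, N7 and N3 from one molecule, C8 and C1 from the other. The three-atom partner is `Cl[C:4]#[N+:7][N-:3]c1ccccc1`. In it C4 carries the chlorine and is drawn with a triple bond to N7, which bears a formal positive charge. N3 bears the formal negative charge and holds the phenyl group. The two-atom partner is the alkyne `C[C:8]#[C:1]C=O`, in which C8 carries the methyl group and C1 the aldehyde group. The product is `C[c:8]1[n:3](-c2ccccc2)[n:7][c:4](Cl)[c:1]1C=O`, whose new ring holds two adjacent nitrogen atoms and three carbon atoms.

Reading the two sides against each other gives the list of changes. C4-C1 forms, so the chlorine-bearing carbon ends up next to the carbon with the aldehyde group. N3-C8 forms, so the nitrogen with the phenyl group ends up next to the carbon with the methyl group. These two are the only new bonds, and nothing is drawn as breaking. The triple bonds C4-N7 and C1-C8 of the starting materials are drawn as ring bonds in the product.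

The drawn structures leave several things open. Does the ring close in a single passage, or is there a stop along the way? Where on the path does the transition state lie? How far has each of the two new bonds come there? How high is the barrier?

Two conventions are needed for the answers. For the bonding, charges are IAO charges and bond orders are Wiberg bond orders in the IAO basis. For the energies, barriers are counted from the complex of the two partners; unless something else is named they are given in electronic energy, in the gas phase, at B3LYP-D3(BJ)/def2-SVP.

On the question of a stop along the way, the path runs in one stage. As for the place of the saddle point, the transition state lies at 20% of the stretch of the path in which the bonds change. The other measure of its place is the state of the bonds themselves, and judged by how far the bond changes have come, the transition state is early. For the two new bonds, the calculation finds that C4-C1 and N3-C8 are about equally far along at the transition state.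

The height of the saddle point comes next. The optimised structures yield a barrier of 6.4 kcal/mol in electronic energy above the complex of the two partners at B3LYP-D3(BJ)/def2-SVP in the gas phase. A single-point energy on the same geometries returns a barrier of 8.4 kcal/mol in electronic energy above the complex of the two partners at ωB97M-V/def2-TZVP//B3LYP-D3(BJ)/def2-SVP in the gas phase.

The path itself can now be followed from the reactant end. What there is to look at just past the saddle point are the two gaps across which the ring has to close, each with its bond order. There, 26% into the stretch of the path in which the bonds change, the electronic energy at B3LYP-D3(BJ)/def2-SVP in the gas phase stands at 6.1 kcal/mol above the complex of the two partners; C4-C1 is 2.29 Å long (bond order 0.23), N3-C8 is 2.40 Å long (0.20).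

The progress of each new bond is also marked by the place where its own change reaches the midpoint. For the carbon-carbon contact, C4-C1 reaches half of its change at 50% of the stretch of the path in which the bonds change. For the nitrogen-carbon contact, N3-C8 reaches half of its change at 61% of that stretch.

What remains is the product end of the stretch, where the same two distances and the energy of the closed ring are the things to read. Here, 99% into the stretch of the path in which the bonds change, the electronic energy at B3LYP-D3(BJ)/def2-SVP in the gas phase stands at 78.1 kcal/mol below the complex of the two partners; C4-C1 is 1.46 Å long (bond order 1.20), N3-C8 is 1.45 Å long (1.16).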